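`N#[C:8][CH2:4][C:9](N)(N)[NH2:2]>>N[C:9](N)=[CH2:4].N#[C:8][NH2:2]` is the first reaction, and `N[CH:7]([CH:3]=O)[CH:5]=O>>N[CH:7]=[C:3]=O.O=[CH2:5]` is the second reaction.

Of the release of cyanamide from a triamino nitrile and the release of formaldehyde from an amino dialdehyde, which has the higher barrier in electronic energy, and where do the two barriers stand relative to each other in free energy?

The reactant of the first reaction, `N#[C:8][CH2:4][C:9](N)(N)[NH2:2]`, is a nitrile. Its cyano carbon C8 is bonded to the methylene carbon C4, and C4 is bonded to C9. C9 is a saturated carbon that bears three amino groups and no hydrogen. The nitrogen of one of these groups is N2. The other two amino groups carry no label and are still on C9 at the end. Counted off the drawing, two hydrogens sit on C4 and two on each of the three amino nitrogens: eight bonds to hydrogen.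

Four bonds change in this nitrile. N2-C8 forms, and the amino nitrogen becomes attached to the cyano carbon. C4-C8 breaks, and the cyano group leaves the methylene carbon. C9-N2 breaks, and the amino group leaves the carbon that held it. C9-C4 rises to a double bond. The reacting atoms C8, C4, C9 and N2 form a ring of four atoms at the saddle point, and each of them is a carbon or a nitrogen. None of the eight hydrogens changes its partner: N2 takes its two along, and C4 keeps its two.

Two molecules stand at the end. One is `N[C:9](N)=[CH2:4]`, an ethene in which C9 bears the two remaining amino groups and C4 is the methylene end. The other is `N#[C:8][NH2:2]`, cyanamide, in which the cyano carbon C8 is bonded to the amino nitrogen N2. New are a carbon-carbon double bond and a carbon-nitrogen single bond. The triple bond of the cyano group is drawn on both sides of the arrow.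

The reactant of the second reaction, `N[CH:7]([CH:3]=O)[CH:5]=O`, is a dialdehyde. Its central carbon C7 bears an amino group, one hydrogen and two formyl groups. C3 and C5 are the two formyl carbons, and H3 is the formyl hydrogen on C3. Counted off the drawing, there are two hydrogens on the nitrogen, one on C7 and one on each formyl carbon: five bonds to hydrogen.

Here too four bonds change. C5-H3 forms, and the hydrogen arrives at the other formyl carbon. C3-H3 breaks, and C3 is left with its oxygen and C7 alone. C7-C5 breaks, and the formyl group that received the hydrogen leaves the central carbon. C7-C3 rises to a double bond. The reacting atoms C5, H3, C3 and C7 form a ring of four atoms at the saddle point, and one of them is a hydrogen.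

The products are `N[CH:7]=[C:3]=O`, a ketene whose carbon C7 bears the amino group and a hydrogen, and `O=[CH2:5]`, formaldehyde, in which C5 carries two hydrogens, one of them the former H3. New are a carbon-carbon double bond, cumulated with the carbonyl group, and a carbon-hydrogen bond.

Read off the drawings, the two reactions share a plan. In each, something moves from one end of a three-atom chain to the other end, the receiving end departs with it, and what remains closes a double bond. In each, one bond forms, two break, and one single bond becomes double. They part in what moves: an amino group with both its hydrogens in one case, a bare hydrogen in the other. They part also in the elements present, with nitrogen and no oxygen in the nitrile and two carbonyl oxygens in the dialdehyde, and in the kind of double bond that is left.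

Set side by side, one or more of the bonds that form or break in the second reaction end at a hydrogen atom, in the first reaction none does; both start from one molecule and end as more than one.

Each barrier is counted from the minimum at the reactant end of the path; all stand at ωB97M-V/def2-TZVP on geometries from B3LYP-D3(BJ)/def2-SVP in the gas phase. A frequency calculation at B3LYP-D3(BJ)/def2-SVP gives the zero-point and thermal terms; the temperature is 298.15 K.

From electronic energy to free energy, the first reaction's barrier in kcal/mol reads 64.4 (electronic energy), 62.4 (zero-point energy added), 62.1 (enthalpy), 62.6 (free energy, harmonic, 1 atm), 62.7 (free energy, low modes after Grimme, 1 M).

For the second reaction, in kcal/mol: 66.8 in electronic energy, 63.1 with zero-point energy, 63.3 as an enthalpy, 63.0 as a free energy (harmonic, 1 atm), 62.9 as a free energy (low modes after Grimme, 1 M).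

From 1 atm to 1 M neither free-energy barrier moves: in each reaction one species becomes one saddle point. Apart from the standard state, the last step moves the first reaction's barrier by +0.1 and the second's by -0.1 kcal/mol: the low modes' treatment after Grimme.

For the cyanamide release and the formaldehyde release, in electronic energy the second reaction's barrier is the higher by 2.4 kcal/mol; in free energy (low modes after Grimme, 1 M) the two lie within 1.0 kcal/mol of each other: the gap has closed to within that mark.

With a formyl hydrogen moving in one case and an amino group in the other, zero-point energy shifts the second reaction's barrier by -3.7 and the first reaction's by -2.0 kcal/mol; 1.7 kcal/mol lies between the two steps, and the lower one is the second reaction's. Going by the bonds to hydrogen counted off the drawings, the first reaction has eight modes above 2,500 cm-1 in the reactant and eight at the saddle point; the second has five and four; in both the first count equals the number of bonds to hydrogen atoms. Split at the same mark, the modes above 2,500 cm-1 move the first reaction's barrier by +0.3 and the second's by -3.6 kcal/mol: the second reaction's part is the lower by 3.9 kcal/mol; all other modes together move the first's by -2.3 and the second's by -0.1 kcal/mol. Hydrogen shift beside heavy-atom shift: as in 78 of 100 pairs of this kind, the reaction with a hydrogen among the atoms whose bonds form or break has the lower zero-point step. The modes above 2,500 cm-1 are the stretches of the bonds to hydrogen; in the second reaction the hydrogen whose bond breaks has no such stretch at the saddle point, and that stretch's zero-point energy comes off the barrier.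

For the amino group's move across the ring of four, among the 2,894 reactions from one molecule with no hydrogen among the atoms whose bonds form or break, whose changing bonds close a ring of four, the zero-point step has a median of -1.9 and its first and last tenth at -3.3 and -0.8 kcal/mol: the first reaction's, -2.0 kcal/mol, lies between these two tenths. And for the hydrogen that passes from C3 to C5, the second reaction's zero-point step, -3.7 kcal/mol, lies between the first and the last tenth of the 830 reactions from one molecule, where a hydrogen goes from carbon to carbon: median -3.7, first and last tenth -5.2 and -2.7 kcal/mol.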